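`COC(=O)C[N+:6](=[CH2:4])[O-:2].CN(C)[CH:5]=[CH2:7]`

The ring in which the bonds change holds five reacting atoms at the saddle point, O2, N6, C4, C7 and C5, and the drawn reaction supplies them all: `COC(=O)C[N+:6](=[CH2:4])[O-:2].CN(C)[CH:5]=[CH2:7]>>COC(=O)C[N:6]1[CH2:4][CH2:7][C@H:5](N(C)C)[O:2]1`.

On the left, N6 carries a positive formal charge and O2 a negative one. C4 is a methylene end doubly bonded to N6, and N6 also bears the side chain with the ester group. The partner is an alkene: C5 carries the dimethylamino group, and C7 is its methylene end.

As drawn, from left to right, this step is a 1,3-dipolar cycloaddition of a nitrone to an alkene.

Which bonds does the drawing change? C4-C7 forms and O2-C5 forms. C4-N6 drops to a single bond, and C7-C5 drops to a single bond. The product has no formal charges, and its new ring of five atoms carries the ester side chain on N6 and the dimethylamino group on C5.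

What shape does the saddle point take? The transition state is endo, with the dimethylamino group as the reference group.

Where were the structures found? The saddle point and the minima on both sides were optimised at B3LYP-D3(BJ)/def2-SVP. The levels B3LYP-D3(BJ)/6-31G(d) and B3LYP/6-31G(d) are single points on those geometries.

Two questions are open now. How far does the barrier differ from level to level, and how high does it stand at each? The setting, unless another is named: electronic energy, B3LYP-D3(BJ)/def2-SVP, the gas phase, with a barrier measured from the separated molecules.

Take the level with the other basis set: from B3LYP-D3(BJ)/def2-SVP to B3LYP-D3(BJ)/6-31G(d)//B3LYP-D3(BJ)/def2-SVP the barrier, counted from the separated molecules, falls by 1.1 kcal/mol; both barriers are in electronic energy in the gas phase.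

Then take the level that also leaves out the dispersion term: from B3LYP-D3(BJ)/def2-SVP to B3LYP/6-31G(d)//B3LYP-D3(BJ)/def2-SVP the barrier, counted from the separated molecules, rises by 6.3 kcal/mol; both barriers are in electronic energy in the gas phase.

How high is the barrier itself? For the structures as optimised, the calculation gives a barrier of 3.2 kcal/mol in electronic energy above the separated molecules at B3LYP-D3(BJ)/def2-SVP in the gas phase. Next in the series stands a barrier of 2.1 kcal/mol in electronic energy above the separated molecules at B3LYP-D3(BJ)/6-31G(d)//B3LYP-D3(BJ)/def2-SVP in the gas phase. The third value is a barrier of 9.5 kcal/mol in electronic energy above the separated molecules at B3LYP/6-31G(d)//B3LYP-D3(BJ)/def2-SVP in the gas phase.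

What separates the two sides of the reaction? The step has a reaction energy that comes to -31.6 kcal/mol in electronic energy between the separate, relaxed molecules of the two sides at B3LYP-D3(BJ)/def2-SVP in the gas phase. Next in the series stands a reaction energy that comes to -35.5 kcal/mol in electronic energy between the separate, relaxed molecules of the two sides at B3LYP-D3(BJ)/6-31G(d)//B3LYP-D3(BJ)/def2-SVP in the gas phase. The third value is a reaction energy that comes to -28.6 kcal/mol in electronic energy between the separate, relaxed molecules of the two sides at B3LYP/6-31G(d)//B3LYP-D3(BJ)/def2-SVP in the gas phase. Outside that comparison, ωB97M-V/def2-TZVP, which benchmarks usually find more accurate, gives this step a barrier of 10.3 kcal/mol on the same geometries.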